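Student: How does this nitrile oxide add to the thiocarbonyl compound, and what does the calculation say about the path?

Tutor: Let us begin with the drawing itself, and take it slowly: `c1csc([C:6]#[N+:5][O-:8])c1.C[CH:7]=[S:3]>>C[C@@H:7]1[O:8][N:5]=[C:6](c2cccs2)[S:3]1`. On the left stand two molecules. Take the nitrile oxide: C6 carries a thiophene ring, attached through a ring carbon next to the ring sulfur, and C6 is triply bonded to N5. N5 is also bonded to O8, and the drawing gives N5 a positive formal charge and O8 a negative one. In the other molecule, C7 carries a methyl group and a hydrogen, and C7 is doubly bonded to S3.

On the right stands one molecule, so compare the atoms one at a time. C6 is now bonded to S3, and O8 is now bonded to C7, so two bonds form: C6-S3 and O8-C7. S3-C7 drops to a single bond. C6-N5 is drawn as a double bond on the right. The right-hand molecule holds a new ring of five atoms. Walk round it: C7, O8, N5, C6, S3, and back to C7. The thiophene ring stays on C6, and the methyl group and the hydrogen stay on C7.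

As drawn, from left to right, this step is a 1,3-dipolar cycloaddition of a nitrile oxide to a thiocarbonyl group.

Before any energy, one convention: here the level is B3LYP-D3(BJ)/def2-SVP in the gas phase, energies are told in electronic energy and a barrier is measured from the complex of the two partners, save where something else is named. And for the bonds, by bond order is meant the Wiberg bond order in the IAO basis, by charge the IAO charge.

Now keep your eye on two pairs of atoms, C6 with S3 and O8 with C7, the pairs that end up bonded. The point at 25% of the stretch of the path in which the bonds change has an electronic energy at B3LYP-D3(BJ)/def2-SVP in the gas phase of 6.7 kcal/mol above the complex of the two partners, with 2.60 Å for C6-S3 (bond order 0.15), 2.42 Å for O8-C7 (0.14).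

How high is the barrier on this path? The calculation arrives at a barrier that comes to 7.6 kcal/mol in electronic energy above the complex of the two partners at B3LYP-D3(BJ)/def2-SVP in the gas phase. Beside it stands a barrier that comes to 8.6 kcal/mol in electronic energy above the complex of the two partners at ωB97M-V/def2-TZVP//B3LYP-D3(BJ)/def2-SVP in the gas phase.

Where does the transition state lie? The transition state comes at 37% of the stretch of the path in which the bonds change. Judged by how far the bond changes have come at the transition state, 25% on average (under 40% early, over 60% late), the transition state is early; the per cent of the stretch says where it lies on the way, which is another measure. The path has a single stage.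

What do C6-S3 and O8-C7 look like at the close of the stretch in which the bonds change? The point at 100% of the stretch of the path in which the bonds change has an electronic energy at B3LYP-D3(BJ)/def2-SVP in the gas phase of 27.6 kcal/mol below the complex of the two partners, with 1.89 Å for C6-S3 (bond order 0.96), 1.47 Å for O8-C7 (0.91). At 100% of that stretch the path is not yet at its end: the energy there lies 6.4 kcal/mol above the minimum at the product end of the path. The calculation gives a reaction energy of -34.0 kcal/mol in electronic energy between the minima at the two ends of the path at B3LYP-D3(BJ)/def2-SVP in the gas phase. This step's reaction energy is better taken from ωB97M-V/def2-TZVP, which on the same geometries gives -44.3 kcal/mol.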